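Reading the drawn reaction for my notes: `COC(=O)[c:5]1cc[c:6]([O:2][CH2:1]/[CH:9]=[CH:11]/C)[cH:4][cH:8]1>>COC(=O)[C:5]1=[CH:8][C@H:4]([C@H:11](C)[CH:9]=[CH2:1])[C:6](=[O:2])C=C1`. On the left, O2 sits on ring carbon C6 and carries the chain through its methylene carbon C1. C1 is joined to C9, C9 is double-bonded to C11, and C11 bears a methyl group. C4 is the ring carbon next to C6, with C8 on its other side. C8 is joined to C5, which carries the ester group across the ring from C6. On the right, C6 is a ketone carbon with O2 as its oxygen. C4 bears one hydrogen and is bonded to C11, which keeps its methyl group, and C9 and C1 make up a vinyl group at the end of the chain. So C4-C11 forms and O2-C1 breaks. C6-O2 rises to a double bond, C1-C9 rises to a double bond, and C9-C11 drops to a single bond.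

As drawn, from left to right, this step is a Claisen-type [3,3]-sigmatropic rearrangement of an allyl vinyl or allyl aryl ether, sulfide or amine.

From the structures alone, the ester group would pull electron density from the ring and leave C4 a poorer nucleophile. The forecaster reasoned that this should raise the barrier. Giving up the benzene ring should also be costly. The forecaster assumed a weak O2-C1 bond and a reluctant C4. It expected cleavage of O2-C1 to run ahead of formation of C4-C11. The forecaster judged that the transition state should sit roughly midway along the reaction. The forecaster expected a single transition state and no intermediate, so the reaction should run in one stage.

Now the calculation. Unless something else is named, barriers are counted from the minimum at the reactant end of the path and given in electronic energy, in the gas phase, at B3LYP-D3(BJ)/def2-SVP. This step's numbers are for its boat transition state. The bond orders are of Wiberg's kind, in the IAO basis and the charges are IAO charges.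

Watch C4 and C11 on one side and O2 and C1 on the other: once 3% of the stretch of the path in which the bonds change lies behind, the electronic energy at B3LYP-D3(BJ)/def2-SVP in the gas phase has come to 16.3 kcal/mol above the minimum at the reactant end of the path; C4-C11 measures 2.74 Å (bond order 0.02), O2-C1 measures 1.55 Å (0.83).

Where does the transition state lie? The transition state comes at 59% of the stretch of the path in which the bonds change. The blind forecast that the transition state would be central holds: judged by how far the bond changes have come at the transition state, 59% on average (under 40% early, over 60% late), the transition state is central; the per cent of the stretch says where it lies on the way, which is another measure.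

How high is it? The calculation comes to a barrier of 42.8 kcal/mol at ωB97M-V/def2-TZVP//B3LYP-D3(BJ)/def2-SVP in the gas phase, in electronic energy, above the minimum at the reactant end of the path. Right beside it stands a barrier of 36.0 kcal/mol at B3LYP-D3(BJ)/def2-SVP in the gas phase, in electronic energy, above the minimum at the reactant end of the path. The blind forecast of 34.0 kcal/mol for the barrier in electronic energy above the minimum at the reactant end of the path at B3LYP-D3(BJ)/def2-SVP in the gas phase proved 2.0 kcal/mol too low, which counts as a hit.

Do the two bonds change together or one after the other? The blind forecast that O2-C1 would change before C4-C11 along the path holds: along the path C4-C11 lags behind O2-C1. O2-C1 reaches half of its change at 31% of the stretch of the path in which the bonds change, and C4-C11 reaches half of its change at 69% of that stretch. As for the course of the whole step, the blind forecast that the path would run in one stage holds: along the path the bonds change in one stage.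

Now C4-C11 and O2-C1 again: once 75% of the stretch of the path in which the bonds change lies behind, the electronic energy at B3LYP-D3(BJ)/def2-SVP in the gas phase has come to 34.3 kcal/mol above the minimum at the reactant end of the path; C4-C11 measures 2.05 Å (bond order 0.55), O2-C1 measures 2.53 Å (0.07).

From the point at 75% of that stretch the energy has 18.8 kcal/mol yet to fall to the minimum at the product end of the path. The calculation finds a reaction energy of 15.5 kcal/mol at B3LYP-D3(BJ)/def2-SVP in the gas phase, in electronic energy, between the minima at the two ends of the path.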